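`C/[CH:9]=[CH:4]\[CH2:7][O:2]/[CH:8]=[CH:5]/N1CCCC1`

Take the bonds that have to be made and broken, C5-C9 and O2-C7, and find them in the labelled reaction: `C/[CH:9]=[CH:4]\[CH2:7][O:2]/[CH:8]=[CH:5]/N1CCCC1>>C[C@H:9]([CH:4]=[CH2:7])[C@@H:5](N1CCCC1)[CH:8]=[O:2]`. As drawn, from left to right, this step is a Claisen-type [3,3]-sigmatropic rearrangement of an allyl vinyl or allyl aryl ether, sulfide or amine.

What do you have on the left? The reactant is an ether, and O2 is the place to start reading it. On one side of O2 stands C7, a methylene carbon, joined to C4, and C4 carries a double bond to C9. On the other side of O2 stands C8, and C8 carries a double bond to C5. Now read along those atoms: C9, C4, C7, O2, C8, C5. You have six atoms in an open chain, with a double bond at each end.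

What happens to that chain? C5-C9 forms, and it joins the two ends. O2-C7 breaks, in the middle of the chain. And the other four bonds? C8-O2 rises to a double bond. C7-C4 rises to a double bond. C5-C8 drops to a single bond. C4-C9 drops to a single bond. On the right you therefore read an aldehyde group, made of C8 and O2, on C5, and a vinyl group, made of C4 and C7, on C9.

What does each reacting atom carry? C9 bears a methyl group and one hydrogen. C5 bears the nitrogen of a pyrrolidine ring and one hydrogen. C4 and C8 bear one hydrogen each, and C7 bears two. So the double bond between C5 and C8 has nitrogen on one carbon and oxygen on the other. The pyrrolidine ring has five atoms as drawn, and it stays whole in the product.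

Look at the drawn geometry too. The double bond between C9 and C4 has the methyl group and C7 cis, and the double bond between C5 and C8 has O2 and the nitrogen trans. In the product, C9 and C5 are both stereocentres, each drawn with a defined configuration.

At the saddle point of the calculation, the six reacting atoms form a ring, and its shape is a chair.

Energies are electronic, at B3LYP-D3(BJ)/def2-SVP in the gas phase, counted from the minimum at the reactant end of the path; how far a bond has come means the share made of its change in Wiberg bond order between the path's two ends. The barrier comes to 20.6 kcal/mol, the reaction energy to -11.8 kcal/mol. The saddle point in numbers: C5-C9 2.51 Å (bond order 0.22) and O2-C7 2.06 Å (bond order 0.34). At the saddle point the two forming and breaking bonds have come 43% of their way on the mean; its class, 2,117 steps computed alike, has a median of 44%, with eight of ten from 37% to 54%: this step lies inside that span. Up to a reaction energy of -16.3 kcal/mol, their median, these steps make up the more downhill half, with saddle points at a median of 41%; the other half at 46%: in this class the bonds have come less far at the saddle points of the more downhill steps; this step is of the less downhill half. Its class beside two others computed alike, in the order of their median reaction energies; each gives that median and the median of how far the bonds have come at the saddle points: 145 steps of the kind a 1,3-dipolar cycloaddition of an azide to an alkyne: -66.6 kcal/mol, 22%; this step's own class, 2,117 steps: -16.3 kcal/mol, 44%; 409 steps of the kind a retro-hetero-Diels-Alder loss of carbon dioxide from a 3,6-dihydro-2-pyranone to a diene: -0.4 kcal/mol, 53%. A next step of this step's class has 10 points to allow for around the class's median: eight of ten or more of its steps keep within that; less far the more downhill that next step is. For steps of this kind the more reliable ωB97M-V/def2-TZVP puts the barrier about 6 kcal/mol higher than B3LYP-D3(BJ)/def2-SVP does, which would make it about 27 kcal/mol for this step.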